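Take the bonds that form and break first, in this palladium step: `[Pd:1]([C@H:2](C(OC)=O)[CH2:3]c1cccc(-n2c(nc(n2)C(OC)=O)C)c1)([Br:5])<-[C:4]1N(c2c(cc(cc2C)C)C)CCN1c1c(C)cc(cc1C)C>>[PdH:1]<-1(<-[C:4]2N(c3c(C)cc(cc3C)C)CCN2c2c(C)cc(C)cc2C)(<-[CH:2](=[CH:3]1c1cc(ccc1)-n1nc(nc1C)C(=O)OC)C(OC)=O)[Br:5]`. By the drawing, Pd1-H3 forms, and C3-H3 breaks; C3 joins Pd1 as part of the bound alkene. What happens here is the loss of a beta hydrogen from a palladium alkyl to the metal. In the starting complex Pd1 holds a dimesityl imidazolidinylidene carbene and bromide. The energies and geometries were computed with OrbMol v2, a neural network potential. The alkyl chain carries a methyl ester on C2 and, on C3, a phenyl ring bearing a triazole with its own methyl ester. At the start H3 and C3 are held by Pd1 in an agostic contact, which the drawing leaves out. On Pd1, C2 lies opposite C4 at the start and the former H3 opposite Br5 at the end, and no rearranged form was computed. The bound alkene ends with its two groups on opposite sides of the double bond.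

A forecaster worked from the structures, the kind of step and a remark on the starting form, with no number in hand. The forecaster reasoned that H3 already touched Pd1, that little reorganisation remained and that no ligand had to leave, so the barrier ought to come out small. C2 sat opposite the strongly donating carbene, which weakened the alkyl bond and let C2 slip side-on, while H3 went opposite bromide, a comfortable site for a hydride and far better than a place opposite the carbene. The ester on C2 made the alkene electron-poor, so it ought to stay firmly held by the hydride-rich metal, and the aryl group on C3 helped the new double bond at a little cost in bulk against the mesityl rings, with the remote triazole ester hardly mattering. Trading a weakened carbon-hydrogen bond and a carbon-metal sigma bond for a pi bond and a metal-hydride bond looked mildly uphill, with the agostic alkyl still the better form. The saddle was pictured as late-ish and near the end in energy, with Pd1-H3 almost formed and C3-H3 stretched well past its agostic length yet still in contact.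

Here is what the calculation found, lengths first. Before the step C3-H3 is 1.22 Å, at the saddle point 1.65 Å. The guess of 1.50 Å for C3-H3 at the saddle was 0.15 Å too short. At the transition state Pd1-H3 is 1.56 Å, after the step 1.53 Å. For Pd1-H3 at the saddle point the guess stood at 1.61 Å, 0.05 Å too long. Pd1-C3 is 2.28 Å before the step and 2.23 Å at the saddle. C2-C3 is 1.48 Å before the step, 1.41 Å at the transition state and 1.37 Å after the step. At the saddle point Pd1-C2 comes to 2.13 Å; it is 2.05 Å before the step and 2.24 Å after the step. At the transition state Pd1-C4 comes to 2.02 Å; it is 2.05 Å before the step and 1.99 Å after the step. Pd1-Br5 stands at 2.49 Å in the transition state, against 2.44 Å before the step and 2.56 Å after the step.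

OrbMol v2 was fitted to ωB97M-V/def2-TZVPD; a small network taught at this level on like steps corrected its electronic energies. Now for the energies. Energies are gas-phase electronic energy, counted from the starting form, if nothing else is said. The path passes through a saddle point 2.0 kcal/mol above the start in electronic energy. The barrier rests on one initial conformer. The forecast of 6.0 kcal/mol for the barrier in electronic energy was 4.0 kcal/mol too high. Counted from the start, the final form is 2.3 kcal/mol lower in electronic energy. The forecast of 3.0 kcal/mol for the end minus the start in electronic energy came out 5.3 kcal/mol too high. In one direction, forward or back, the barrier is near the error of the method. The same saddle point carries a free energy barrier of 1.5 kcal/mol at 298 K and one atmosphere (low modes after Grimme). The correction enters the electronic energy only, and the thermal terms are the potential's own. In free energy at 298 K the end lies at -2.1 kcal/mol against the start. The electronic energies include no zero-point energy, and a hydrogen moves in this step.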